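Start with what you can read off the drawing, `[H]/N=C(/[C:2](C)=[O:5])[CH:1](C)[OH:7]>>[H]/N=C(/[CH:2](C)[OH:5])[C:1](C)=[O:7]`: one imine carbon, its nitrogen bearing a hydrogen, carries two side arms, and the reacting atoms sit on those arms. The steps classed with this one are steps that start from one molecule, taken from two public data sets and computed anew; they share one pattern of bonds with it: a carbon-hydrogen bond forms, a hydrogen-oxygen bond forms, a carbon-hydrogen bond breaks, a hydrogen-oxygen bond breaks, a carbon-oxygen single bond becomes a double bond and a carbon-oxygen double bond becomes a single bond. In the steps of one class the same bonds change and the same ones share an atom; the members have at most 10 non-hydrogen atoms.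

What does each arm hold? On one side stands C1, which bears a methyl group, the hydrogen H1 and the hydroxyl oxygen O7, and O7 in turn bears H7. On the other side stands C2, a ketone carbon with a methyl group and a double bond to O5. Both C1 and C2 are bonded directly to the imine carbon.

Which bonds change? Two bonds break, C1-H1 and O7-H7. Two bonds form: C2-H1 and O5-H7. C1-O7 rises to a double bond, and C2-O5 drops to a single bond. What do the reacting atoms make at the saddle point? They form a ring of six atoms. And what is new in the product? C1 is now the ketone carbon, double-bonded to O7, while C2 bears the former H1 and the hydroxyl oxygen O5.

The geometries come from B3LYP-D3(BJ)/def2-SVP; the barriers, electronic energies in the gas phase, count from the minimum at the reactant end of the path. +5.6 kcal/mol: by so much this step's barrier moves from B3LYP-D3(BJ)/def2-SVP, 57.6 kcal/mol, to ωB97M-V/def2-TZVP, 63.2 kcal/mol. Over 80 steps of the class, computed alike, that change has a median of +3.2 kcal/mol; its middle eight tenths run from +1.9 kcal/mol to +5.4 kcal/mol: this step lies over the upper end of that span. What carries over to a next step computed alike is the barrier at B3LYP-D3(BJ)/def2-SVP plus the class's median, with an allowance of 2.2 kcal/mol, as an estimate of the barrier at ωB97M-V/def2-TZVP: the sum lay that near in eight of ten or more of the steps counted. This step's own barriers, 57.6 kcal/mol at B3LYP-D3(BJ)/def2-SVP and 63.2 kcal/mol at ωB97M-V/def2-TZVP, differ by 5.6 kcal/mol; the sum with the median, 60.8 kcal/mol, is 2.4 kcal/mol off, outside the allowance. This step is one of the 80 steps counted.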